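The bonds to be made in `C[c:10]1[n:1][n:3][cH:7][n:2][n:4]1.Cl[C:11]#[CH:6]>>C[C@:10]12[N:1]=[N:3][C@H:7]([N:2]=[N:4]1)[CH:6]=[C:11]2Cl` are C10-C11 and C7-C6, and no bond between two atoms breaks outright. The step drawn here, read from left to right, is a Diels-Alder reaction of an azine with an alkyne.

Which atoms carry what? In the six-membered ring of the azine, C10 bears the methyl group and C7 bears a hydrogen, and these two carbons stand opposite each other, with N1 and N3 on one side and N4 and N2 on the other. In the alkyne, C11 bears the chlorine and C6 bears a hydrogen.

What happens to the remaining ring bonds? The product is drawn as a bicycle with C10 and C7 as its bridgeheads. Three bridges of two atoms join them. N1-N3 rises to a double bond, and so does N4-N2. C10-N1, C10-N4, N2-C7 and N3-C7 each drop to a single bond. C11-C6, a triple bond in the alkyne, stands as a double bond in the product.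

At which level was the path located? The saddle point and the minima on both sides were optimised at B3LYP-D3(BJ)/def2-SVP, and each other level here is a single point on those structures. What, then, does a change of level do to the barrier of this one step? Unless something else is named, an energy here is an electronic energy at B3LYP-D3(BJ)/def2-SVP in the gas phase and a barrier is counted from the separated molecules.

One single point exchanges the basis set alone: from B3LYP-D3(BJ)/def2-SVP to B3LYP-D3(BJ)/6-31G(d)//B3LYP-D3(BJ)/def2-SVP the barrier, counted from the separated molecules, falls by 1.1 kcal/mol; both barriers are in electronic energy in the gas phase. The next keeps that basis set and takes another functional: from B3LYP-D3(BJ)/def2-SVP to M06-2X/6-31G(d)//B3LYP-D3(BJ)/def2-SVP the barrier, counted from the separated molecules, rises by 1.7 kcal/mol; both barriers are in electronic energy in the gas phase. That same functional then comes with another basis set: from B3LYP-D3(BJ)/def2-SVP to M06-2X/def2-TZVP//B3LYP-D3(BJ)/def2-SVP the barrier, counted from the separated molecules, rises by 4.6 kcal/mol; both barriers are in electronic energy in the gas phase. The remaining single point has a third functional and a third basis set: from B3LYP-D3(BJ)/def2-SVP to ωB97X-D/6-311+G(d,p)//B3LYP-D3(BJ)/def2-SVP the barrier, counted from the separated molecules, rises by 5.3 kcal/mol; both barriers are in electronic energy in the gas phase.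

How high is the barrier itself at each of these levels? Keeping the structures of the saddle point and of the minima on both sides as B3LYP-D3(BJ)/def2-SVP gave them, the barrier in electronic energy above the separated molecules in the gas phase is 15.7 kcal/mol at B3LYP-D3(BJ)/def2-SVP, 14.6 kcal/mol at B3LYP-D3(BJ)/6-31G(d), 17.4 kcal/mol at M06-2X/6-31G(d), 20.3 kcal/mol at M06-2X/def2-TZVP and 21.0 kcal/mol at ωB97X-D/6-311+G(d,p).

What of the two ends of the path, the separated molecules and the bicyclic product? The optimisation itself assigns the step a reaction energy of -45.6 kcal/mol at B3LYP-D3(BJ)/def2-SVP in the gas phase, in electronic energy, between the separate, relaxed molecules of the two sides. The single point with the exchanged basis set brings a reaction energy of -49.1 kcal/mol at B3LYP-D3(BJ)/6-31G(d)//B3LYP-D3(BJ)/def2-SVP in the gas phase, in electronic energy, between the separate, relaxed molecules of the two sides. The next two single points bring a reaction energy of -49.0 kcal/mol at M06-2X/6-31G(d)//B3LYP-D3(BJ)/def2-SVP in the gas phase, in electronic energy, between the separate, relaxed molecules of the two sides and a reaction energy of -42.0 kcal/mol at M06-2X/def2-TZVP//B3LYP-D3(BJ)/def2-SVP in the gas phase, in electronic energy, between the separate, relaxed molecules of the two sides. The remaining one brings a reaction energy of -45.7 kcal/mol at ωB97X-D/6-311+G(d,p)//B3LYP-D3(BJ)/def2-SVP in the gas phase, in electronic energy, between the separate, relaxed molecules of the two sides.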